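In `CC[C:4](=[O:2])/[C:7](C(F)(F)F)=[C:8](/C)[O:9][SiH:6](C)C>>CC/[C:4]([O:2][SiH:6](C)C)=[C:7](\C(F)(F)F)[C:8](C)=[O:9]`, O2-Si6 forms. O9-Si6 breaks. The step drawn here, read from left to right, is a 1,5-shift of a silyl group between the two oxygens of a silyl enol ether of a 1,3-dicarbonyl compound.

In the reactant `CC[C:4](=[O:2])/[C:7](=[C:8](/C)[O:9][SiH:6](C)C)C(F)(F)F`, O2 is the carbonyl oxygen of a ketone: it is double-bonded to C4 and carries no silicon. C4 bears an ethyl group and is singly bonded to C7. C7 is the middle carbon of the three-carbon chain C4, C7, C8; it bears a trifluoromethyl group and is double-bonded to C8. C8 bears a methyl group and is singly bonded to O9, which in turn is bonded to Si6. Si6 is the silicon of a dimethylsilyl group: beyond O9 it bears two methyl groups and one hydrogen, and these three substituents stay on it through the step. The ethyl, methyl and trifluoromethyl groups on the carbon chain keep all their bonds as drawn.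

Four other bonds change order along the path from O2 to O9. C4-C7 rises to a double bond, and C8-O9 rises to a double bond. O2-C4 drops to a single bond, and C7-C8 drops to a single bond.

In the product `CC/[C:4]([O:2][SiH:6](C)C)=[C:7](/[C:8](C)=[O:9])C(F)(F)F`, the silyl enol ether has C4, which bears the ethyl group, as its oxygen-bearing carbon, and C7 carries an acetyl group built from C8 and O9 next to its trifluoromethyl group.

Gas phase, electronic energies, barriers from the reactant at its lowest located minimum; the geometries come from B3LYP-D3(BJ)/def2-SVP. At B3LYP/def2-SVP this step's barrier is 4.9 kcal/mol, at B3LYP-D3(BJ)/def2-SVP 5.4 kcal/mol: a move by +0.5 kcal/mol. For that change the class's median is -0.3 kcal/mol over 96 steps computed alike; eight of ten lie between -0.8 kcal/mol and +0.4 kcal/mol; this step lies over the upper end of that span. The class's median move, -0.3 kcal/mol, is small: what counts on a next step of this class computed alike is the allowance: the barrier at B3LYP/def2-SVP with the median added came within 0.7 kcal/mol of the barrier at B3LYP-D3(BJ)/def2-SVP in eight of ten or more of these steps. For this step the sum did not come within the allowance: 4.6 kcal/mol, 0.8 kcal/mol from its barrier at B3LYP-D3(BJ)/def2-SVP; with nothing added the two barriers lie 0.5 kcal/mol apart; this step is one of the 96 steps counted.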